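`c1n[cH:2][n:1][n:6][cH:8]1.C1CC1[C:3]#[CH:5]`

Two bonds have to be made, C8-C5 and C2-C3, and two have to be broken, C8-N6 and N1-C2, in the reaction `c1n[cH:2][n:1][n:6][cH:8]1.C1CC1[C:3]#[CH:5]>>c1n[cH:2][c:3](C2CC2)[cH:5][cH:8]1.[N:6]#[N:1]`. On the left stands the six-membered ring `c1[cH:8][n:6][n:1][cH:2]n1`, with three nitrogen atoms in it; N1 and N6 are bonded to each other, C2 is bonded to N1 and C8 to N6. The alkyne `[CH:5]#[C:3]C1CC1` is terminal: C3 carries the cyclopropyl ring and C5 the hydrogen. On the right, C2, C3, C5 and C8 all belong to the six-membered ring `[cH:8]1cn[cH:2][c:3](C2CC2)[cH:5]1`, in which one nitrogen atom remains, with the cyclopropyl ring still on C3, and N6 and N1 have left as `N#N`.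

As drawn, from left to right, this step is a Diels-Alder reaction of a triazine or pyridazine with an alkyne in which dinitrogen leaves in the same kinetic step. From the saddle point the path followed at this level leads down to the aromatic ring and dinitrogen and passes the bicyclic adduct's geometry without stopping at a minimum.

Energies and bond orders come in now. Unless something else is named, an energy here is an electronic energy at B3LYP-D3(BJ)/def2-SVP in the gas phase, and a barrier is counted from the complex of the two partners. Bond orders are Wiberg bond orders in the IAO basis.

Where does the transition state lie on this path? The transition state comes at 16% of the stretch of the path in which the bonds change.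

How high is that saddle point? In the calculation the climb comes out as a 26.0 kcal/mol barrier at B3LYP-D3(BJ)/def2-SVP in the gas phase, in electronic energy, above the complex of the two partners, and as a 27.7 kcal/mol barrier at ωB97M-V/def2-TZVP//B3LYP-D3(BJ)/def2-SVP in the gas phase, in electronic energy, above the complex of the two partners.

How far have the four forming and breaking bonds come at that saddle point? Early or late is judged here by the bond orders: on average the four forming and breaking bonds have come 20% of their way at the transition state (early under 40%, late over 60%), which makes it early; the place on the way, in per cent of the stretch, is a second measure.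

And the two breaking bonds, C8-N6 and N1-C2, how do they compare there? C8-N6 and N1-C2 are about equally far along at the transition state.

Do the bonds change together or one after the other? Along the path C8-N6 lags behind C8-C5, and along the path N1-C2 lags behind C2-C3.

And C8-N6 against N1-C2? Along the path C8-N6 and N1-C2 change together. The path runs in two stages through a single transition state, with no minimum between them.

C8 and C2 are the atoms to watch now: C8 carries C8-C5 and C8-N6, and C2 carries C2-C3 and N1-C2. 50% of the way along the stretch of the path in which the bonds change the electronic energy at B3LYP-D3(BJ)/def2-SVP in the gas phase lies 20.6 kcal/mol below the complex of the two partners; C8-C5 measures 1.51 Å (bond order 1.02), C2-C3 measures 1.52 Å (0.98), C8-N6 measures 1.59 Å (0.84), N1-C2 measures 1.57 Å (0.85).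

The atoms to watch then are N6 and N1, held to the ring by C8-N6 and N1-C2. 98% of the way along that stretch the energy lies at -65.7 kcal/mol; C8-C5 measures 1.41 Å (bond order 1.37), C2-C3 measures 1.42 Å (1.30), C8-N6 measures 2.34 Å (0.08), N1-C2 measures 2.29 Å (0.09).

From the point at 98% of that stretch the energy has 29.8 kcal/mol yet to fall to the minimum at the product end of the path. The calculation gives a -95.5 kcal/mol reaction energy at B3LYP-D3(BJ)/def2-SVP in the gas phase, in electronic energy, between the minima at the two ends of the path.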